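`C/[N:3]=[N+:9](/C)[O-:1].COC(=O)[CH:6]=[CH2:7]`

Five atoms make up the ring in which the bonds change: N3, N9 and O1 from one molecule, C6 and C7 from the other. One molecule, `C/[N:3]=[N+:9](/C)[O-:1]`, carries a methyl group on each nitrogen. N9 bears the formal positive charge, and O1, joined to N9, bears the formal negative one. The other, `COC(=O)[CH:6]=[CH2:7]`, has the ester group on C6, and C7 is its methylene end. What is certain from the drawings alone? The product, `COC(=O)[C@H:6]1[N:3](C)[N:9](C)[O:1][CH2:7]1`, has N3 bonded to C6 and O1 bonded to C7, so a ring closes and both formal charges are gone. Two bonds form, then: N3-C6 and O1-C7. N3-N9 drops to a single bond, and so does C6-C7. N9-O1 is drawn as a single bond on both sides of the arrow. The computed transition state of this ring is endo, with the ester carbonyl group s-cis to the C6-C7 double bond.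

That much, apart from the shape of the transition state, can be read from the structures, and a careful reader stops there and lists what is still open. Where along the path does the transition state lie? How high is it? Do the two new bonds change together or one after the other? A drawing holds neither a distance nor an energy, so each answer has to come from the calculation, and each number needs its terms fixed beforehand. Unless something else is named, an energy here is an electronic energy at B3LYP-D3(BJ)/def2-SVP in the gas phase, and a barrier is counted from the complex of the two partners. The bond orders are of Wiberg's kind, in the IAO basis and the charges are IAO charges.

Take a point on the reactant side of the stretch and ask two things of the atom pairs N3, C6 and O1, C7: how long are the contacts, and what bond order do they carry? 25% into the stretch of the path in which the bonds change, the electronic energy at B3LYP-D3(BJ)/def2-SVP in the gas phase stands at 16.0 kcal/mol above the complex of the two partners; N3-C6 is 2.48 Å long (bond order 0.09), O1-C7 is 2.18 Å long (0.17).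

The next place to look is the top of the path. Where does it come? The transition state comes at 57% of the stretch of the path in which the bonds change, and judged by how far the bond changes have come, the transition state is central. How high is that top? The calculation arrives at a barrier of 27.4 kcal/mol in electronic energy above the complex of the two partners at B3LYP-D3(BJ)/def2-SVP in the gas phase. One method is one model, and a sceptic asks for a second reading of the same top. Right beside it stands a barrier of 29.9 kcal/mol in electronic energy above the complex of the two partners at ωB97M-V/def2-TZVP//B3LYP-D3(BJ)/def2-SVP in the gas phase.

Now the question of the two new bonds. Is there a pause somewhere along the way, or does the path run through without one? Along the path the bonds change in one stage. Each new bond still has its own mark to check: at what point of the stretch does it pass the middle of its change? N3-C6 reaches half of its change at 64% of the stretch of the path in which the bonds change, and O1-C7 reaches half of its change at 53% of that stretch.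

The last thing to look at is the product end of the stretch. What has become of the two contacts there, and how much energy is left above the starting complex? 98% into the stretch of the path in which the bonds change, the electronic energy at B3LYP-D3(BJ)/def2-SVP in the gas phase stands at 4.6 kcal/mol above the complex of the two partners; N3-C6 is 1.64 Å long (bond order 0.88), O1-C7 is 1.46 Å long (0.93).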